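Which bonds have to be made and broken in `C/[N+:4]([CH2-:6])=[CH:7]/C#N.CS[C:3]#[CH:9]>>CS[C:3]1=[CH:9][CH2:6][N:4](C)[C@@H:7]1C#N`, and what margin should I keep on a further step of this kind?

Two new bonds have to be made, C7-C3 and C6-C9, and no bond has to break outright. The step drawn here, read from left to right, is a 1,3-dipolar cycloaddition of an azomethine ylide to an alkyne. On the left, the ylide `[CH2-:6]/[N+:4](C)=[CH:7]\C#N` has its reacting ends at C6 and C7, with N4 between them. C6 is a methylene end with a negative formal charge, joined to N4 by a single bond. N4 has a positive formal charge, bears a methyl group and is double-bonded to C7. C7 carries one hydrogen and the cyano group. The other reactant, `[CH:9]#[C:3]SC`, is an alkyne with a triple bond between C3 and C9. C3 bears the methylsulfanyl group through its sulfur, and C9 carries one hydrogen. On the right stands `CS[C:3]1=[CH:9][CH2:6][N:4](C)[C@@H:7]1C#N`, a neutral five-membered ring of one nitrogen and four carbons. In it, C3 and C9 are joined by a double bond, and N4 is joined to C7 by a single bond. Both formal charges are gone. C6 is now a methylene group between N4 and C9. C7 has four different neighbours, namely hydrogen, the cyano group, N4 and C3, and is drawn as a stereocentre of one configuration.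

The comparison is of electronic energies in the gas phase; reaction energies are differences between the separate, relaxed molecules of the two sides; the geometries come from B3LYP-D3(BJ)/def2-SVP and stay the same at both levels. At B3LYP/def2-SVP this step's reaction energy is -67.1 kcal/mol; at B3LYP-D3(BJ)/def2-SVP it is -74.8 kcal/mol, a shift of -7.7 kcal/mol. Within the class, over 482 counted steps, the shift has its median at -7.4 kcal/mol; -9.2 kcal/mol to -6.0 kcal/mol holds eight of ten; this step is among those counted and lies inside that span. For a further step in this class, the class's rule gives its reaction energy at B3LYP-D3(BJ)/def2-SVP as the one at B3LYP/def2-SVP less 7.4 kcal/mol, give or take 1.8 kcal/mol, as far as that span reaches from the median; such a margin covers the move from one level to the other and says nothing of the error left at the second. Worked on this step, -67.1 kcal/mol less 7.4 kcal/mol makes -74.5 kcal/mol; the value computed at B3LYP-D3(BJ)/def2-SVP is -74.8 kcal/mol; 0.3 kcal/mol apart, inside the margin.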